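`N#C[C:5]([CH:9]=[CH2:8])=[CH2:1].c1csc([CH:3]=[O:4])c1`

Which bonds have to be made and broken among C1, C3, C8 and O4? Here is the reaction as drawn: `N#C[C:5]([CH:9]=[CH2:8])=[CH2:1].c1csc([CH:3]=[O:4])c1>>N#C[C:5]1=[CH:9][CH2:8][O:4][C@H:3](c2cccs2)[CH2:1]1`. As drawn, from left to right, this step is a hetero-Diels-Alder reaction of a diene with a heterodienophile. Take the left side, where you have two separate molecules. One is a butadiene, a chain of four carbons running C1, C5, C9, C8, with double bonds at C1-C5 and C9-C8. The other is a thiophene ring bearing an aldehyde group, which has a double bond at C3-O4. On the right side you have one molecule, a six-membered ring of five carbons and one oxygen, a dihydropyran bearing a nitrile. What is new there? C1-C3 forms, tying one end of the diene to the aldehyde carbon. C8-O4 forms, tying the other end of the diene to the aldehyde oxygen. And what is gone? No bond breaks outright, but three double bonds are lost as double bonds: C3-O4 drops to a single bond, C1-C5 drops to a single bond, and C9-C8 drops to a single bond. Meanwhile C5-C9 rises to a double bond. What sits at the reacting atoms? You find two methylene ends at C1 and C8, and one hydrogen on C9. The cyano group stands on C5. C3 carries a hydrogen and the thiophene ring, attached through the ring carbon next to sulfur, and on the right side C3 is a stereocentre, drawn in one configuration. Geometries, harmonic frequencies and energies are all computed at B3LYP-D3(BJ)/def2-SVP in the gas phase; the class is one in which two molecules become one; each reaction energy is the difference between the separate, relaxed molecules of the two sides: what the product side has, less what the reactant side has; 298.15 K, every species an ideal gas at 1 atm. This step's reaction energy: -22.6 kcal/mol in electronic energy, -4.9 kcal/mol in free energy; the correction is +17.7 kcal/mol. Two molecules end as one, so free motion has turned into vibration: the entropy term alone comes to +14.2 kcal/mol; the rest of the correction, +3.5 kcal/mol, is zero-point energy and thermal enthalpy. Whatever the class, over 22,021 computed steps in which two molecules become one, the largest with 28 non-hydrogen atoms, +18.1 kcal/mol is the median correction, and from +16.1 kcal/mol to +19.7 kcal/mol lie four in five; for a similar step of a class not counted here: add 18.1 kcal/mol to its electronic reaction energy; margin 2.0 kcal/mol. The margin is too narrow for some kinds of joining, though, whose correction is only about 15 kcal/mol. The 648 steps counted for this class have their median correction at +18.7 kcal/mol, and four in five of the corrections lie between +17.1 kcal/mol and +19.4 kcal/mol; this step lies inside that range. To estimate the reaction energy in free energy of a further step of this class, add 18.7 kcal/mol to its electronic reaction energy and allow 1.6 kcal/mol, that range's farthest reach from its median; both margins are on the correction between the two kinds of energy, neither on the level's own error. Here the rule by the count of molecules yields -4.5 kcal/mol and the calculation -4.9 kcal/mol: a gap of 0.4 kcal/mol, inside that rule's margin of 2.0 kcal/mol. By the class's rule the estimate is -22.6 kcal/mol plus 18.7 kcal/mol, or -3.9 kcal/mol: a gap of 1.0 kcal/mol to the computed -4.9 kcal/mol, inside that rule's margin of 1.6 kcal/mol; here the coarser rule comes nearer.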